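`[Cl:5][C:8][Cl:2].Fc1ccccc1[C:1]#[C:7]c1ccccc1`

How does the addition of dichlorocarbene to an alkyne with two aryl groups differ when the group on C1 is 2-fluorophenyl in one reaction and pentafluorophenyl in the other?

Both reactions start from dichlorocarbene, `[Cl:5][C:8][Cl:2]`, whose carbon is C8, and both use an alkyne C1-C7 with a plain phenyl group on C7. In both, two bonds form, C8-C1 and C8-C7. C1-C7 is a triple bond in the reactant and a double bond in the product, and C8 keeps both chlorine atoms. Each product has a three-membered ring.

One thing differs. The 2-fluorophenyl member, `Fc1ccccc1[C:1]#[C:7]c1ccccc1`, has one fluorine on its ring, on the carbon next to the ring carbon bonded to C1. The pentafluorophenyl member, `Fc1c(F)c(F)c([C:1]#[C:7]c2ccccc2)c(F)c1F`, has fluorine on all five of those free ring positions. The changed group is bonded directly to C1, an atom that gains a bond in this step, and the fluorine atoms themselves sit on the ring, away from any reacting atom.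

Three questions are open. What does the exchange do to the barrier? What happens at the new bond on C1, and at the one on C7? And where does the step end?

The barrier comes first, and with it the convention for all energies: the level is ωB97M-V/def2-TZVP//B3LYP-D3(BJ)/def2-SVP in the gas phase and the energies are given in electronic energy, unless something else is named; a barrier is counted from the separated molecules. Going from the pentafluorophenyl member to the 2-fluorophenyl member lowers the barrier in electronic energy above the separated molecules at ωB97M-V/def2-TZVP//B3LYP-D3(BJ)/def2-SVP in the gas phase by 1.2 kcal/mol, from -0.4 kcal/mol to -1.6 kcal/mol.

Next come the two transition states, and for them by bond order is meant the Wiberg bond order in the IAO basis, at B3LYP-D3(BJ)/def2-SVP. The group stands on C1. The bond to ask about is therefore C8-C1, with C8-C7 beside it on the other alkyne carbon. How long is each of the two in the optimised structures? In the 2-fluorophenyl member, C8-C7 at the transition state of the 2-fluorophenyl member, 2.32 Å, is shorter than C8-C1, 2.63 Å. With pentafluorophenyl on C1, C8-C7 at the transition state of the pentafluorophenyl member, 2.30 Å, is shorter than C8-C1, 2.63 Å. Set side by side, including the progress of each new bond, the two members are about the same in the C8-C1 distance, the C8-C7 distance, the share of its change in bond order that C8-C1 has made and the share of its change in bond order that C8-C7 has made, all at the transition state.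

Where on the path do these saddle points stand? In the calculation, the transition state is early in both members.

The ring then closes, and the step ends at the product of each member. The reaction energy in electronic energy between the separate, relaxed molecules of the two sides at ωB97M-V/def2-TZVP//B3LYP-D3(BJ)/def2-SVP in the gas phase for the pentafluorophenyl member, -69.9 kcal/mol, is higher than that for the 2-fluorophenyl member, -71.8 kcal/mol.

One comparison of the barriers remains, taken from the structure optimisation itself: the barrier in electronic energy above the separated molecules at B3LYP-D3(BJ)/def2-SVP in the gas phase for the 2-fluorophenyl member, -6.5 kcal/mol, is lower than that for the pentafluorophenyl member, -5.3 kcal/mol.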